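The groups on and next to the reacting atoms can be read from the drawing of the step, `COc1cccc([C:2]2=[CH:3][CH:9]=[CH:1][CH2:5][S:4]2)c1>>COc1cccc([C:2](/[CH:3]=[CH:9]\[CH:1]=[CH2:5])=[S:4])c1`. As drawn, from left to right, this step is a six-electron ring opening of a 2H-thiopyran, in which the bond from sulfur to the saturated ring carbon breaks, to an open-chain thiocarbonyl compound with a cis middle double bond. The reactant is a six-membered ring of S4, C2, C3, C9, C1 and C5. The saturated carbon C5 bears two hydrogens and no other group, and it is bonded to S4 and C1. The other neighbour of S4 is C2, which carries the one substituent of the ring, a phenyl ring with a methoxy group in the meta position. C3, C9 and C1 each bear one hydrogen. The two double bonds of the ring are C3-C2 and C1-C9, linked through the single bond C9-C3. S4-C5 breaks and the ring opens. S4-C2 rises to a double bond, C3-C2 drops to a single bond, C9-C3 rises to a double bond, C1-C9 drops to a single bond, and C5-C1 rises to a double bond. The product, `[CH2:5]=[CH:1]/[CH:9]=[CH:3]\[C:2](=[S:4])c1cccc(OC)c1`, is an open chain: S4 now bears C2 alone, as a terminal thiocarbonyl sulfur, and C5 is a methylene end. Both barriers are electronic energies in the gas phase, counted from the reactant at its lowest located minimum, on geometries from B3LYP-D3(BJ)/def2-SVP. +7.3 kcal/mol: by so much this step's barrier moves from B3LYP-D3(BJ)/def2-SVP, 26.5 kcal/mol, to ωB97M-V/def2-TZVP, 33.8 kcal/mol. In its class 290 steps are computed alike, median move +8.0 kcal/mol; eight of ten moves range from +7.2 kcal/mol to +8.5 kcal/mol: this step lies inside that span. For a next step computed alike, put the ωB97M-V/def2-TZVP barrier at the B3LYP-D3(BJ)/def2-SVP barrier plus the class's median, allowance 0.8 kcal/mol: among the steps counted the allowance covered eight of ten or more. The bare distance between this step's two barriers is 7.3 kcal/mol; the sum with the median is 34.5 kcal/mol, 0.7 kcal/mol the distance left: within the allowance. This step is itself among the 290 steps counted.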